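Bonds to make and break, read off `C[c:5]1[n:3][n:6][n:2](-c2ccccc2F)[n:9]1>>C[C:5]#[N+:9][N-:2]c1ccccc1F.[N:3]#[N:6]`: C5-N3 and N2-N6 break, and none forms. As drawn, from left to right, this step is a loss of dinitrogen from a 2-substituted tetrazole to a nitrile imine. The reactant `C[c:5]1[n:3][n:6][n:2](-c2ccccc2F)[n:9]1` is a five-membered ring of one carbon and four nitrogens, running C5, N3, N6, N2, N9 and back to C5. C5 carries a methyl group. N2 carries a phenyl ring with a fluorine on the ring carbon next to the one bonded to N2. N3 and N6 are the neighbouring pair that leaves, as `[N:3]#[N:6]`, dinitrogen, with N3-N6 drawn as its triple bond. The other product, `C[C:5]#[N+:9][N-:2]c1ccccc1F`, is an open chain with the methyl group at one end and the fluorophenyl group at the other. Between them stand C5, N9 and N2, with C5-N9 drawn as a triple bond. N9 bears a formal positive charge and N2 a formal negative charge. The reactant has no formal charges as drawn. The geometries are those optimised in the gas phase, and a solvent model enters by single-point energies on them; barriers are told in electronic energy, at B3LYP-D3(BJ)/def2-SVP; as its zero a barrier has the reactant at its lowest located minimum. This step's barrier is 35.9 kcal/mol in the gas phase and 37.1 kcal/mol in a conductor-like polarizable continuum model of toluene, a shift of +1.2 kcal/mol with the change of medium. In the class as counted, 274 steps, a median shift of +1.7 kcal/mol is found, and a span of +0.6 kcal/mol to +2.0 kcal/mol for eight of ten; this step belongs to those counted and lies within that span. Where a further step of this class comes in, the estimate of the barrier in the conductor-like model of toluene is the value in the gas phase plus 1.7 kcal/mol, plus or minus 1.1 kcal/mol, the farthest that the span runs from its median; the margin is as wide as the shift scatters in the class and says nothing of a model's accuracy; with 1.1 kcal/mol of margin on 1.7 kcal/mol, eight cases of ten share the sign of the shift, while its size runs from +0.6 kcal/mol to +2.0 kcal/mol. Taking this step as the case, 35.9 kcal/mol plus 1.7 kcal/mol is 37.6 kcal/mol, while the conductor-like model of toluene gives 37.1 kcal/mol, so that 0.5 kcal/mol lies between the two, inside the margin; had nothing been added, 1.2 kcal/mol would lie between the two.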